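Student: Which bonds change when this open-chain molecule closes up, and between which atoms?

Tutor: Read the groups off the drawing, `C[C:2](=[O:6])[N-:5][N+:9]#[C:3]c1ccc(Br)cc1>>C[c:2]1[o:6][c:3](-c2ccc(Br)cc2)[n:9][n:5]1`. As drawn, from left to right, this step is a ring closure of an N-acyl nitrile imine to a 1,3,4-oxadiazole. On the left, C2 carries a methyl group, a double bond to the oxygen O6 and a single bond to N5. N5 bears the formal negative charge and is joined to N9, which bears the formal positive charge. N9 is triple-bonded to C3, and C3 carries a phenyl ring with bromine at the position opposite. O6 and C3 are the two ends of the chain, and the new bond C3-O6 forms between them. C2-O6 drops to a single bond, and N5-C2 rises to a double bond. C3-N9, triple on the left, is double on the right. The product is a neutral five-membered ring of C2, O6, C3, N9 and N5, with no formal charge on either nitrogen.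

A solvent model enters by single points alone, on the geometries optimised in the gas phase; barriers are heights above the reactant at its lowest located minimum; every barrier here is an electronic energy at B3LYP-D3(BJ)/def2-SVP. This step's barrier stands at 5.9 kcal/mol in the gas phase and at 6.6 kcal/mol in a conductor-like polarizable continuum model of toluene; the shift with the change of medium is +0.7 kcal/mol. Looking at all 134 counted steps of this class, a median shift of +0.8 kcal/mol is found, and a span of +0.3 kcal/mol to +1.0 kcal/mol for eight of ten; this step belongs to those counted and lies within that span. When a further step of the class is taken up, add 0.8 kcal/mol to its barrier in the gas phase to estimate the one in the conductor-like model of toluene; the margin on that is 0.5 kcal/mol, the farthest that the span runs from its median; the margin takes up the spread of the shift: how near a continuum model comes to a real solvent is another matter; more than half of the median shift is margin here (0.5 kcal/mol of 0.8 kcal/mol): the direction carries to a further step, the size much less so. With this step's own numbers the rule reads 5.9 kcal/mol plus 0.8 kcal/mol, or 6.7 kcal/mol; the calculation in the conductor-like model of toluene gives 6.6 kcal/mol, and that leaves 0.1 kcal/mol, inside the margin; without the 0.8 kcal/mol of the rule the gap is 0.7 kcal/mol.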